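Two bonds have to be made in `O=C(C(F)(F)F)[C:8]#[N+:4][S-:1].C1CC1[C:2](C1CC1)=[O:7]>>O=C(C(F)(F)F)[C:8]1=[N:4][S:1][C:2](C2CC2)(C2CC2)[O:7]1`: C8-O7 and S1-C2. No bond is broken outright as drawn. C8-N4 drops to a double bond, and O7-C2 drops to a single bond. As drawn, from left to right, this step is a 1,3-dipolar cycloaddition of a nitrile sulfide to a carbonyl group.

In `O=C(C(F)(F)F)[C:8]#[N+:4][S-:1]`, S1 is bonded only to N4 and carries the formal negative charge, N4 stands between S1 and C8 and carries the formal positive charge, and C8 is joined to N4 by a triple bond. C8 also bears a carbonyl group that carries a trifluoromethyl group, and that carbonyl group is drawn alike on both sides. In `C1CC1[C:2](C1CC1)=[O:7]`, C2 bears two cyclopropyl groups and is joined to O7 by a double bond. S1 and C8 are the two ends of the chain, and C2 and O7 are the two ends of the carbonyl group. C8 pairs with O7 and S1 pairs with C2, so the partners join at both ends. The product `O=C([C:8]1=[N:4][S:1][C:2](C2CC2)(C2CC2)[O:7]1)C(F)(F)F` holds a five-membered ring with sulfur, nitrogen, oxygen and two carbons in it. Within that ring S1 stands between N4 and C2, O7 stands between C2 and C8, and N4 and S1 carry no formal charge. C2 now has four single bonds: two to the cyclopropyl groups, one to S1 and one to O7.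

Following the path takes a convention for its numbers. Unless something else is named, an energy here is an electronic energy at B3LYP-D3(BJ)/def2-SVP in the gas phase and a barrier is counted from the complex of the two partners. Bond orders are Wiberg bond orders in the IAO basis.

Where does the transition state lie? In the calculation, the transition state comes at 36% of the stretch of the path in which the bonds change. What lengths and bond orders do C8-O7 and S1-C2 have at the transition state? 36% into the stretch of the path in which the bonds change, the electronic energy at B3LYP-D3(BJ)/def2-SVP in the gas phase stands at 15.2 kcal/mol above the complex of the two partners; C8-O7 is 1.83 Å long (bond order 0.39), S1-C2 is 2.86 Å long (0.21). How high is the barrier? The climb comes out as a 15.2 kcal/mol barrier at B3LYP-D3(BJ)/def2-SVP in the gas phase, in electronic energy, above the complex of the two partners. Beside it stands a 16.7 kcal/mol barrier at ωB97M-V/def2-TZVP//B3LYP-D3(BJ)/def2-SVP in the gas phase, in electronic energy, above the complex of the two partners. Is this transition state early or late? At the transition state the two forming bonds stand, on average, at 30% of their change in bond order; under 40% counts as early and over 60% as late, so it is early; the per cent of the stretch measures something else, the place on the way.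

Beyond the transition state the bonds to look at are again C8-O7 and S1-C2. 98% into the stretch of the path in which the bonds change, the electronic energy at B3LYP-D3(BJ)/def2-SVP in the gas phase stands at 10.2 kcal/mol below the complex of the two partners; C8-O7 is 1.37 Å long (bond order 1.01), S1-C2 is 2.10 Å long (0.80). At 98% of that stretch the path is not yet at its end: the energy there lies 4.8 kcal/mol above the minimum at the product end of the path. The calculation gives a reaction energy of -15.0 kcal/mol at B3LYP-D3(BJ)/def2-SVP in the gas phase, in electronic energy, between the minima at the two ends of the path. With the geometries unchanged, a better level, ωB97M-V/def2-TZVP, gives this step a reaction energy of -26.1 kcal/mol.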